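`CC(C)C/[C:3](=[CH:7]/[O:1][C:2](C)=O)[C:5](C)=[O:4]>>CC(C)C/[C:3]([CH:7]=[O:1])=[C:5](\C)[O:4][C:2](C)=O`

`C[C:2](=O)[O:1]/[CH:7]=[C:3](/C1CCCC1)[C:5](C)=[O:4]>>C[C:2](=O)[O:4]/[C:5](C)=[C:3](/C1CCCC1)[CH:7]=[O:1]`

Each of the two reactions drawn here, read from left to right, is a 1,5-shift of an acyl group between the two oxygens of an enol ester of a 1,3-dicarbonyl compound.

Same in both, the isobutyl member and the cyclopentyl member: a chain of three carbons, C7, C3 and C5, with an oxygen at each end, O1 on C7 and O4 on C5. In each reactant C7 carries one hydrogen and is double-bonded to C3. O1 holds the acetyl group through its carbonyl carbon C2, which makes the molecule an enol acetate. C5 is a ketone carbon with a methyl group, double-bonded to O4.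

The acetyl group changes oxygen: the O4-C2 bond forms and the O1-C2 bond breaks. In the same step C7-O1 rises to a double bond, C5-C3 rises to a double bond, C3-C7 drops to a single bond and O4-C5 drops to a single bond. Each product is again an enol acetate, now with O4 on the alkene carbon C5, and C7 is an aldehyde carbon.

One group is changed, and it sits on C3. The isobutyl member has an isobutyl group there, joined through its methylene carbon; the cyclopentyl member has a ring of five carbons, joined through a ring carbon. C3 keeps its three neighbours: no bond forms or breaks on it, and two of its bonds change between double and single. O1 and O4 each stand two bonds away from it.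

The numbers compared are electronic energies in the gas phase; which barrier is the lower is said only for gaps over 1.0 kcal/mol; both levels are asked on one set of geometries, optimised at B3LYP-D3(BJ)/def2-SVP; either member's barrier starts from the reactant at its lowest located minimum.

At B3LYP-D3(BJ)/def2-SVP one finds a barrier of 16.6 kcal/mol for the isobutyl member and of 18.6 kcal/mol for the cyclopentyl member; the gap is 2.0 kcal/mol, and the lower barrier is the isobutyl member's.

The barriers at B3LYP-D3(BJ)/def2-TZVP are 17.4 kcal/mol for the isobutyl member and 18.3 kcal/mol for the cyclopentyl member: 0.9 kcal/mol apart, and so too close to call.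

The barriers move by +0.8 kcal/mol for the isobutyl member and by -0.3 kcal/mol for the cyclopentyl member between B3LYP-D3(BJ)/def2-SVP and B3LYP-D3(BJ)/def2-TZVP; the gap, the cyclopentyl member's barrier less the isobutyl member's, goes from +2.0 kcal/mol to +0.9 kcal/mol: a move of 1.1 kcal/mol.

Taking the counted pairs of the class together, 311 pairs of 235 reactions, the median size of a barrier's move is 0.3 kcal/mol, that of a gap's move 0.3 kcal/mol; 0.7 kcal/mol or less holds for eight of ten gaps; counted over the 175 pairs whose gap is called at B3LYP-D3(BJ)/def2-SVP: the same order at B3LYP-D3(BJ)/def2-TZVP in 144, the other order in none, too close to call in 31; the count holds this pair too.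

For a further pair of this class, the gap at B3LYP-D3(BJ)/def2-TZVP is estimated as the gap at B3LYP-D3(BJ)/def2-SVP, plus or minus 0.7 kcal/mol in eight cases of ten; the barriers themselves move no further in this class: 0.3 kcal/mol in the median against 0.3 kcal/mol; these numbers are on the change of level alone, not on how true either level is.

This pair's gap moves by 1.1 kcal/mol, beyond the 0.7 kcal/mol that eight of ten keep; and the order that is called at B3LYP-D3(BJ)/def2-SVP cannot be called at B3LYP-D3(BJ)/def2-TZVP.

How often such an estimate holds was counted on some computed cases of the class; for further cases it may hold less often.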